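`COC(OC)/[N:7]=[C:4](\C)[N:2]=[N+:6]=[N-:3]`

The bond to be made is N7-N3, and none has to be broken outright: `COC(OC)/[N:7]=[C:4](\C)[N:2]=[N+:6]=[N-:3]>>COC(OC)[n:7]1[c:4](C)[n:2][n:6][n:3]1`. As drawn, from left to right, this step is an azide-tetrazole ring closure. What can the drawing alone be trusted for? On the left, C4 carries a methyl group, is doubly bonded to N7, and holds an open chain of three nitrogens, N2, N6 and N3. A formal plus charge stands on N6 and a formal minus charge on N3. N7 bears the carbon with the two methoxy groups, and that carbon stays on N7 on the right. The structure on the right has no formal charges and holds a five-membered ring. The ring atoms are N7, C4, N2, N6 and N3, and the new link joins the outer end of the chain to N7.

Some bonds between atoms that are already joined also have to be watched, and a careful reader will want to know what is meant by their change. The bond orders are of Wiberg's kind, in the IAO basis. By that measure, C4-N2 rises in bond order, while N7-C4 and N6-N3 go down in bond order. In the ring's Kekulé form, though, N6-N3 is still drawn double, and N2-N6 drops from double to single.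

A drawing settles which atoms are joined. It settles nothing about energy or timing, and every claim on those needs a number from the calculation. So what has to be known? Where on the path does the transition state lie? How high is it? How far has N7-N3 come at that point? Does the path pass through one stage or several?

Energies come in from here on. Unless something else is named, an energy here is an electronic energy at B3LYP-D3(BJ)/def2-SVP in the gas phase, and a barrier is counted from the minimum at the reactant end of the path.

The atoms to look at are N3 and N7, at the start of the stretch that matters. 2% into the stretch of the path in which the bonds change, the electronic energy at B3LYP-D3(BJ)/def2-SVP in the gas phase stands at 11.4 kcal/mol above the minimum at the reactant end of the path; N7-N3 is 2.48 Å long (bond order 0.12).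

The next place to inspect is the top of the climb, and its position has to be pinned down. The transition state comes at 37% of the stretch of the path in which the bonds change. The same pair of atoms is what to look at there. 37% into the stretch of the path in which the bonds change, the electronic energy at B3LYP-D3(BJ)/def2-SVP in the gas phase stands at 15.2 kcal/mol above the minimum at the reactant end of the path; N7-N3 is 2.12 Å long (bond order 0.36).

How high is that top when stated as a barrier, and does a second method give a figure to set beside it? The calculation gives the step a barrier in electronic energy above the minimum at the reactant end of the path at B3LYP-D3(BJ)/def2-SVP in the gas phase that comes to 15.2 kcal/mol, and beside it stands a barrier in electronic energy above the minimum at the reactant end of the path at ωB97M-V/def2-TZVP//B3LYP-D3(BJ)/def2-SVP in the gas phase that comes to 15.1 kcal/mol.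

A height says nothing about position in terms of the bonds, so that has to be asked separately. Is the transition state nearer the start or the finish of the bond changes? Judged by how far the bond changes have come, the transition state is early. Is there any break in the path? The path runs in one stage. Where does the new bond pass the middle of its change? N7-N3 reaches half of its change at 58% of the stretch of the path in which the bonds change.

One place remains to inspect: the new bond at the close of the stretch. 100% into the stretch of the path in which the bonds change, the electronic energy at B3LYP-D3(BJ)/def2-SVP in the gas phase stands at 5.0 kcal/mol below the minimum at the reactant end of the path; N7-N3 is 1.42 Å long (bond order 1.13). At 100% of that stretch the path is not yet at its end: the energy there lies 7.4 kcal/mol above the minimum at the product end of the path. The calculation finds a -12.4 kcal/mol reaction energy in electronic energy between the minima at the two ends of the path at B3LYP-D3(BJ)/def2-SVP in the gas phase.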